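`C[C:9](=[CH2:1])[NH:7][CH2:6][CH:3](C)O`

Start with the reactant as drawn. C9 carries a methyl group and a double bond to the terminal methylene carbon C1, and it is joined to the nitrogen N7, which carries one hydrogen. N7 is joined to the methylene carbon C6, and C6 is joined to C3, which bears a methyl group and a hydroxyl group. The step reads `C[C:9](=[CH2:1])[NH:7][CH2:6][CH:3](C)O>>C/[C:9]([CH2:1][C@@H:3](C)O)=[NH+:7]/[CH2-:6]`.

Which bonds does the step change? C3-C1 forms and C3-C6 breaks, so C3 moves from C6 to C1, and C9-C1 drops to a single bond. As drawn, the product has a formal positive charge on N7 and a formal negative charge on C6.

What should happen on the way there? The forecaster reasoned that a product with separated charges should lie high above the neutral reactant and that the transition state should therefore be late. It reasoned that breaking C3-C6 with the electrons staying on C6 should be the hardest event. The forecaster expected C3-C6 to stretch first and to carry the barrier, with C3-C1 forming only after the transition state. It reasoned that this unevenness should make the path run in two stages. The forecaster judged that no feature of the structures should ease the climb.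

Now to the calculation. Energies are given in electronic energy at B3LYP-D3(BJ)/def2-SVP in the gas phase, unless something else is named, and a barrier is counted from the minimum at the reactant end of the path. The bond orders are of Wiberg's kind, in the IAO basis.

Begin with C3 and its two partners, C1 and C6: at 2% of the stretch of the path in which the bonds change the electronic energy at B3LYP-D3(BJ)/def2-SVP in the gas phase is 27.2 kcal/mol above the minimum at the reactant end of the path, with C3-C1 at 2.86 Å (bond order 0.02), C3-C6 at 1.80 Å (0.88).

Where do C3-C1 and C3-C6 stand further along the path? At 49% of that stretch the energy is 72.5 kcal/mol, with C3-C1 at 2.55 Å (bond order 0.17), C3-C6 at 2.48 Å (0.58). At 49% of that stretch the path is not yet at its end: the energy there lies 41.5 kcal/mol above the minimum at the product end of the path. The calculation gives a 31.0 kcal/mol reaction energy in electronic energy between the minima at the two ends of the path at B3LYP-D3(BJ)/def2-SVP in the gas phase.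

Where does the transition state lie? The transition state comes at 65% of the stretch of the path in which the bonds change. The blind forecast that the transition state would be late does not hold: the two forming and breaking bonds have made 52% of their change in bond order at the transition state, on average: by that measure (under 40% early, over 60% late) it is central; where it lies on the way, in per cent of the stretch, is another measure.

Do C3-C6 and C3-C1 change together or one after the other? The blind forecast that C3-C6 would change before C3-C1 along the path stays open: the calculation does not settle it.

And the shape of the path? The forecast that the path would run in two stages does not hold: the path runs in one stage.

How high is the climb? The second level comes out with an 86.6 kcal/mol barrier in electronic energy above the minimum at the reactant end of the path at ωB97M-V/def2-TZVP//B3LYP-D3(BJ)/def2-SVP in the gas phase. The profile along the path itself comes out with a 78.8 kcal/mol barrier in electronic energy above the minimum at the reactant end of the path at B3LYP-D3(BJ)/def2-SVP in the gas phase. The blind forecast of 62.0 kcal/mol for the barrier in electronic energy above the minimum at the reactant end of the path at B3LYP-D3(BJ)/def2-SVP in the gas phase was 16.8 kcal/mol too low.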